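A: One bond has to form and two have to break in `C[N+:5](C)(C)[N-:6][C:8](=[O:3])[c:9]1ccc(C#N)cc1>>C[N:5](C)C.N#Cc1cc[c:9]([N:6]=[C:8]=[O:3])cc1`: C9-N6 forms, C9-C8 breaks and N6-N5 breaks.

B: What does the left side carry?

A: N5 holds three methyl groups and a formal plus charge, and N6, bonded to it, holds a formal minus charge. N6 is also bonded to the acyl carbon C8, which carries O3 and, through C9, the ring. A cyano group stands on that ring, para to C9.

B: And where does each atom end up on the right?

A: There are two molecules. One is the amine that keeps N5. In the other, the ring is bonded through C9 to N6, and C8 sits between N6 and O3. C8-N6 rises to a double bond. The step drawn here, read from left to right, is a Curtius-type rearrangement of an N-acyl aminimide, the carbon group passing from the acyl carbon to nitrogen as the tertiary amine leaves.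

B: Which structures are the numbers built on?

A: The saddle point and the minima on both sides were optimised at B3LYP-D3(BJ)/def2-SVP. Every other level here is a single point on those structures.

B: Then the questions are plain. How high is the saddle point that joins the two sides? What does the reaction energy come to? And what does each of the other levels make of those two quantities?

A: What follows is electronic energy at B3LYP-D3(BJ)/def2-SVP in the gas phase wherever nothing else is named, with each barrier counted from the reactant at its lowest located minimum. The reactant faces a barrier of 37.1 kcal/mol in electronic energy above the reactant at its lowest located minimum at B3LYP-D3(BJ)/def2-SVP in the gas phase. For the two sides, the calculation gives a reaction energy in electronic energy between the separate, relaxed molecules of the two sides at B3LYP-D3(BJ)/def2-SVP in the gas phase that comes to -16.7 kcal/mol.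

B: Take the other levels one after another. What does the saddle point come to at the next one?

A: On those geometries the step shows a barrier of 40.7 kcal/mol in electronic energy above the reactant at its lowest located minimum at PBE0-D3(BJ)/def2-SVP//B3LYP-D3(BJ)/def2-SVP in the gas phase. Between the two sides stands a reaction energy in electronic energy between the separate, relaxed molecules of the two sides at PBE0-D3(BJ)/def2-SVP//B3LYP-D3(BJ)/def2-SVP in the gas phase that comes to -14.0 kcal/mol. In electronic energy in the gas phase, the change from B3LYP-D3(BJ)/def2-SVP to PBE0-D3(BJ)/def2-SVP//B3LYP-D3(BJ)/def2-SVP raises the barrier, counted from the reactant at its lowest located minimum, by 3.6 kcal/mol.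

B: And at the level after that?

A: The step carries a barrier of 42.6 kcal/mol in electronic energy above the reactant at its lowest located minimum at ωB97X-D/def2-SVP//B3LYP-D3(BJ)/def2-SVP in the gas phase. The two sides are separated by a reaction energy in electronic energy between the separate, relaxed molecules of the two sides at ωB97X-D/def2-SVP//B3LYP-D3(BJ)/def2-SVP in the gas phase that comes to -15.9 kcal/mol. In electronic energy in the gas phase, the change from B3LYP-D3(BJ)/def2-SVP to ωB97X-D/def2-SVP//B3LYP-D3(BJ)/def2-SVP raises the barrier, counted from the reactant at its lowest located minimum, by 5.5 kcal/mol.

B: One level remains. What comes out for the same saddle point and the same two sides?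

A: For the saddle point the calculation has a barrier of 41.6 kcal/mol in electronic energy above the reactant at its lowest located minimum at M06-2X/def2-TZVP//B3LYP-D3(BJ)/def2-SVP in the gas phase. The two sides come out with a reaction energy in electronic energy between the separate, relaxed molecules of the two sides at M06-2X/def2-TZVP//B3LYP-D3(BJ)/def2-SVP in the gas phase that comes to -14.6 kcal/mol. In electronic energy in the gas phase, the change from B3LYP-D3(BJ)/def2-SVP to M06-2X/def2-TZVP//B3LYP-D3(BJ)/def2-SVP raises the barrier, counted from the reactant at its lowest located minimum, by 4.5 kcal/mol.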